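The question is how high the barrier of the step `c1cccc([C@H]2[C@H]3C(/C(C[N:7](C)C3)=C/c3ccccc3)=NN2CCC)c1.c1cc(ccc1F)[CH2:4][Br:2]>>CCCN1N=C2/C(=C/c3ccccc3)C[N@@+:7](C)([CH2:4]c3ccc(F)cc3)C[C@H]2[C@@H]1c1ccccc1.[Br-:2]` lies and what its transition state looks like.

On seeing the structures the forecaster reasoned that the lone pair of N7 would attack C4 from behind and expel bromide. It reasoned that two neutral molecules would turn into an ammonium cation and a bromide anion. The forecaster argued that nothing would stabilise this separation of charge and that the transition state should lie late. The bromide would have to move well away from carbon before attraction within the ion pair could compensate. Bromide should be a good leaving group, and the benzylic carbon should gain from conjugation with the ring. The forecaster thought that the para fluorine would have only a small net effect. The forecaster judged N7 to be a fairly nucleophilic nitrogen, but a hindered one. That hindrance should offset part of the benzylic gain and should keep the forming bond somewhat long. The forecaster assumed that weak contacts between the bound partners would be partly given up in reaching the collinear arrangement. For the geometry, the forecaster reasoned that C4-Br2 should be clearly stretched at the saddle point. N7-C4 should be well advanced there, and it should be clearly longer than in the product.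

Two bonds change: N7-C4 forms and C4-Br2 breaks. In the product N7 bears four carbon substituents and a formal positive charge, and bromide stands alone as an anion. As drawn, the step is a halide displacement at carbon by a tertiary amine.

A neural network potential named OrbMol v2 yielded both geometries and energies. Numbers mean gas-phase free energy (298 K, 1 atm, low modes after Grimme), counted from the partners' complex, if nothing else is said.

The calculation arrives at a barrier that comes to 29.9 kcal/mol. The blind forecast of 22.0 kcal/mol for the barrier was 7.9 kcal/mol too low. A single starting conformer lies behind the barrier.

Now the geometry of the saddle point, beginning with the three reacting atoms. The optimised structure has an angle N7-C4-Br2 of 157° at the transition state.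

The charges and the Wiberg bond orders are from GFN2-xTB. The two changing bonds appear there with an N7-C4 bond order of 0.37 in the transition state and a C4-Br2 bond order of 0.42.

Next come the lengths of the bond to bromine. The reactant has a C4-Br2 length of 1.96 Å at the path's reactant end. The saddle point has a C4-Br2 length of 2.65 Å in the transition structure. The forecast of 2.52 Å for C4-Br2 turned out 0.13 Å too short.

The bond to nitrogen remains. The product has N7-C4 measuring 1.53 Å in the path's last minimum. The computed saddle point has an N7-C4 distance of 1.99 Å at the saddle point. The guess of 2.08 Å for N7-C4 lay 0.09 Å too long. The potential aims to copy ωB97M-V with def2-TZVPD.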